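`O=[C:6]([CH:1]=[N+:3]=[N-:2])[CH2:4]C1OCCO1`

This case begins with a carbonyl carbon, C6, in the reactant `[N-:2]=[N+:3]=[CH:1][C:6](=O)[CH2:4]C1OCCO1`. C6 carries its oxygen and two carbon neighbours. On one side stands C1, the carbon of the diazo group, which holds one hydrogen and is joined to N3. N3 is the central nitrogen and has the formal positive charge, and the terminal nitrogen N2 has the formal negative charge. On the other side stands the methylene carbon C4. The next carbon along the chain belongs to a ring of five atoms, two of them oxygen, and that ring stays as drawn on both sides of the reaction.

The reaction is written as `O=[C:6]([CH:1]=[N+:3]=[N-:2])[CH2:4]C1OCCO1>>[N:2]#[N:3].O=[C:6]=[CH:1][CH2:4]C1OCCO1`. Comparing the two sides, C1-N3 breaks, so the two nitrogen atoms leave as the free molecule `N#N`. C4-C6 breaks and C4-C1 forms, so the methylene carbon moves from C6 to C1. Two bonds break and one forms. In the remaining product, `O=[C:6]=[CH:1][CH2:4]C1OCCO1`, C6 keeps its oxygen, C1 keeps its hydrogen, and C6-C1 rises to a double bond, while in the departing nitrogen molecule N2-N3 rises to a triple bond.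

All of this happens in one drawn step, and the structures leave several matters open. How high is the barrier? Where does the transition state lie? Do the three bonds change together or one after the other?

What follows is electronic energy at B3LYP-D3(BJ)/def2-SVP in the gas phase wherever nothing else is named, with each barrier counted from the minimum at the reactant end of the path. By bond order is meant the Wiberg bond order in the IAO basis, by charge the IAO charge.

In the reactant as drawn, C4 and C1 are linked through C6, while C4-C6 and C1-N3 are both in place. These three atom pairs are the ones to watch along the path. In the calculation, 2% into the stretch of the path in which the bonds change, the electronic energy at B3LYP-D3(BJ)/def2-SVP in the gas phase stands at 17.4 kcal/mol above the minimum at the reactant end of the path; C4-C1 is 2.55 Å long (bond order 0.01), C4-C6 is 1.54 Å long (0.95), C1-N3 is 1.51 Å long (1.13).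

The next place to look is the top of the path. On the computed path, the transition state lies at 41% of the stretch of the path in which the bonds change, and judged by how far the bond changes have come, the transition state is central. For the height of this saddle point the calculation gives a barrier of 44.1 kcal/mol in electronic energy above the minimum at the reactant end of the path at B3LYP-D3(BJ)/def2-SVP in the gas phase. Beside it stands a barrier of 33.2 kcal/mol in electronic energy above the minimum at the reactant end of the path at ωB97M-V/def2-TZVP//B3LYP-D3(BJ)/def2-SVP in the gas phase.

The question of sequence comes next: how do the three bonds share out their change along the path? Along the path the bonds change in one stage. Along the path C1-N3 changes before C4-C1, and along the path C4-C6 lags behind C1-N3. The positions on the stretch give the detail. C1-N3 reaches half of its change at 18% of the stretch of the path in which the bonds change, and C4-C1 reaches half of its change at 65% of that stretch. C4-C6 reaches half of its change at 63% of that stretch.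

Toward the product end, C4 is the atom to watch, bonded in the reactant to C6 and in the product to C1. The computed path there has this to show: 74% into the stretch of the path in which the bonds change, the electronic energy at B3LYP-D3(BJ)/def2-SVP in the gas phase stands at 29.1 kcal/mol above the minimum at the reactant end of the path; C4-C1 is 1.86 Å long (bond order 0.63), C4-C6 is 1.89 Å long (0.32), C1-N3 is 2.67 Å long (0.01).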